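Bonds to make and break in `C[SiH2:5][CH2:8]/[CH:2]=[CH:9]/C(F)F>>C[SiH2:5][C@@H:9](C(F)F)[CH:2]=[CH2:8]`: Si5-C9 forms and Si5-C8 breaks, so silicon moves from one end of the chain of C8, C2 and C9 to the other. The reactant is an open-chain silane with a carbon-carbon double bond. Si5 carries a methyl group and two hydrogens, and its fourth bond goes to the methylene carbon C8. C8 is joined to C2, which carries one hydrogen and is double-bonded to C9. That double bond is drawn trans. C9 carries one hydrogen and a difluoromethyl group. Worth keeping straight for later: the double bond changes place as well. C2-C9 drops to a single bond, and C8-C2 rises to a double bond. New in the product: C8 is now a bare methylene end with no silicon on it, and C9 is a stereocentre, drawn with a defined configuration, bearing Si5 and a vinyl group.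

The numbers of 51 reactions of our own computing, each, as drawn, a 1,3-silyl shift of an allylsilane, stand together on a card (a summary in numbers, counted over reactions of one class) of this reaction's class; without exception they start from an allylsilane with an (E) group at position 3 and one methyl group and two hydrogens on silicon. Measured from the minimum at the reactant end of the path, every barrier here is an electronic energy at ωB97M-V/def2-TZVP//B3LYP-D3(BJ)/def2-SVP in the gas phase. Half of the card's barriers lie under 47.5 kcal/mol, half over it; the middle eight tenths reach from 43.3 kcal/mol to 50.6 kcal/mol. The card's test on itself: each member is left out in turn and given the median of the others; the mean absolute error is 2.5 kcal/mol, and 53% of the estimates lie within two kcal/mol. The other members' median gives this reaction 47.4 kcal/mol. This reaction's own calculation finds a barrier of 48.6 kcal/mol. This barrier lies inside the span in which eight of ten of the card's barriers lie. The estimate stands 1.2 kcal/mol too low, which is smaller than the 2.5 kcal/mol that the card errs by on the mean. At the saddle point, Si5-C9 spans 2.32 Å to 2.39 Å over the card's middle eight tenths, is estimated at 2.36 Å and calculated at 2.34 Å; Si5-C8 spans 2.34 Å to 2.46 Å over the card's middle eight tenths, is estimated at 2.42 Å and calculated at 2.38 Å.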